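In the reactant, `CC(C)(C)O[C:1](/[CH:4]=[N:3]/C)=[N+:8]=[N-:2]`, C1 carries a tert-butoxy group through its oxygen, and it also carries the diazo group, with N8 as the inner nitrogen, formally positive, and N2 as the end nitrogen, formally negative. The neighbour of C1 is C4, a carbon with one hydrogen, double-bonded to N3, and N3 carries a methyl group. The product is `CC(C)(C)O[c:1]1[cH:4][n:3](C)[n:2][n:8]1`, a neutral five-membered ring of two carbons and three nitrogens. The step drawn here, read from left to right, is a ring closure of an alpha-diazoimine to a 1,2,3-triazole.

One new bond appears on the product side: N3-N2 forms, joining the end nitrogen of the diazo group to the imine nitrogen. No bond is gone from the drawing. With the ring written in alternating double bonds, N3-C4 and C1-N8 each drop to a single bond and C4-C1 rises to a double bond. N3 ends up with three single bonds: to C4, to N2 and to its methyl group. N2, a chain end in the reactant, now has two neighbours, N3 and N8. The formal plus on N8 and the formal minus on N2 have no counterpart in the product, where no atom is drawn with a charge.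

The two levels differ in how the energy is computed, not in the structures: the geometries are those of B3LYP-D3(BJ)/def2-SVP; the energies are electronic, in the gas phase; each reaction energy is taken between the reactant and the product, each at its lowest located minimum. This step's reaction energy is -30.2 kcal/mol at B3LYP-D3(BJ)/def2-SVP and -33.6 kcal/mol at ωB97M-V/def2-TZVP: a shift of -3.4 kcal/mol. For this class (92 counted steps), the shift has its median at -4.5 kcal/mol; -5.7 kcal/mol to -3.9 kcal/mol holds eight of ten; among those counted, this step lies over that span. As to a further step of the class, take 4.5 kcal/mol off the value at B3LYP-D3(BJ)/def2-SVP, and the result estimates that step's reaction energy at ωB97M-V/def2-TZVP, with a margin of 1.2 kcal/mol, that span's farthest reach from its median; what the margin covers is the shift's spread among the counted steps, not the error of either level. On this step: -30.2 kcal/mol less 4.5 kcal/mol gives -34.7 kcal/mol; at ωB97M-V/def2-TZVP the calculation gives -33.6 kcal/mol, 1.1 kcal/mol away, inside the margin; a step beyond the span's end nearer the median can still lie inside the margin, which is the span's longer side.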